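In `CC[C:2](=[O:1])[C:8](C)(C)[B:5](OC)OC>>CC[C:2]([O:1][B:5](OC)OC)=[C:8](C)C` the two bonds to deal with are B5-O1, which has to be made, and B5-C8, which has to be broken. The step drawn here, read from left to right, is a 1,3-shift of boron from carbon to oxygen in an alpha-boryl ketone. The starting material is a ketone: C2 carries the carbonyl oxygen O1 and an ethyl group, and its third neighbour is C8. C8 has no hydrogen on it, only two methyl groups, C2 and the boron B5. B5 has three neighbours in the ketone: C8 and the oxygens of two methoxy groups. O1 and B5 start out unbonded, with C2 and C8 between them in the chain. In the same step C2-O1 drops to a single bond and C8-C2 rises to a double bond. What is new in the product is an alkene carbon pair: C2 now bears O1 and the ethyl group, C8 its two methyl groups, and B5 sits on three oxygens, O1 among them. Barriers from the reactant at its lowest located minimum, in electronic energy, in the gas phase, on geometries optimised at B3LYP-D3(BJ)/def2-SVP. The barrier of this step: 26.5 kcal/mol at B3LYP-D3(BJ)/def2-SVP; 25.2 kcal/mol at ωB97M-V/def2-TZVP; the move, -1.3 kcal/mol. Eight of ten of the 65 steps of its class computed alike show a move between -2.7 kcal/mol and -0.8 kcal/mol, with a median of -1.8 kcal/mol: this step lies inside that span. The barrier at ωB97M-V/def2-TZVP of a next step computed alike is estimated by its barrier at B3LYP-D3(BJ)/def2-SVP with the class's median added, give or take 1.0 kcal/mol: in the class itself that held for eight of ten or more of the steps. If nothing is added, this step's barrier at B3LYP-D3(BJ)/def2-SVP is 1.3 kcal/mol off the one at ωB97M-V/def2-TZVP; with the median added the sum reads 24.7 kcal/mol and misses by 0.5 kcal/mol: within the allowance. None of the 65 steps counted is this step.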